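How high is the barrier for this step, and what does its transition state look like?

Let us begin with what a forecaster could see and what it could not. It had the structures, the bonds that change, the level and the medium, and it saw no number from the calculation. The step it looked at is `C[Si:4](C)(C)[N:6](c1ccncc1)[CH:9]=[O:8]>>C[Si:4](C)(C)[O:8]/[CH:9]=[N:6]/c1ccncc1`. Read the left side first: Si4 carries three methyl groups and sits on N6, while N6 also carries a pyridine ring and the formyl carbon C9, which is doubly bonded to O8. On the right side, Si4 sits on O8, and C9 is doubly bonded to N6. So Si4-N6 breaks and Si4-O8 forms. N6-C9 rises to a double bond, and C9-O8 drops to a single bond.

The step drawn here, read from left to right, is a 1,3-shift of a silyl group from nitrogen to oxygen.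

Now follow the forecaster's reasoning. The forecaster pictured silicon holding N6 and O8 at once, mistakenly placing them on opposite sides of the silicon centre (both are bonded to C9, so they must sit side by side). It reasoned that silicon would tolerate such an arrangement readily. The forecaster reasoned that the pyridine ring would pull density from the nitrogen lone pair and weaken the silicon-nitrogen bond. For a shift through so tight an arrangement the forecaster expected a definite barrier, and it guessed a value for it. The forecaster expected the silicon-nitrogen bond to sit beyond its normal length at the transition state. The forming silicon-oxygen bond should be somewhat shorter than the breaking one and still beyond a normal single bond, and the forecaster put a length on each. The forecaster assumed that silicon would favour oxygen over nitrogen, and it expected the product to lie a little below the reactant. It reasoned that the two partial bonds would be of comparable extension, so the transition state should be central.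

Now to the calculation, beginning with the geometry. Take the bond that breaks: the optimised structures have Si4-N6 at 1.83 Å at the reactant end of the path and Si4-N6 at 2.09 Å at the transition state. The forecast of 2.10 Å for Si4-N6 is 0.01 Å longer than the calculated value and counts as a hit. Turn to the bond that forms, where the calculation sets Si4-O8 at 1.74 Å at the product end of the path beside Si4-O8 at 2.06 Å at the transition state. The forecast of 1.95 Å for Si4-O8 is 0.11 Å shorter than the calculated value and counts as a hit.

Your first question concerns the climb. The path runs in one stage. For the energies, energies are given in electronic energy at ωB97M-V/def2-TZVP//B3LYP-D3(BJ)/def2-SVP in the gas phase, unless something else is named, and a barrier is counted from the reactant at its lowest located minimum. Does the surrounding medium move the barrier? Going from the gas phase to a conductor-like polarizable continuum model of toluene at B3LYP-D3(BJ)/def2-SVP, in electronic energy, moves the barrier, counted from the reactant at its lowest located minimum, by 0.4 kcal/mol, which counts as about the same. Going from the gas phase to a conductor-like polarizable continuum model of acetonitrile at B3LYP-D3(BJ)/def2-SVP, in electronic energy, moves the barrier, counted from the reactant at its lowest located minimum, by 0.7 kcal/mol, which counts as about the same. Next come the functionals and basis sets. With the saddle point and the minima on both sides kept as optimised at B3LYP-D3(BJ)/def2-SVP, the barrier in electronic energy above the reactant at its lowest located minimum in the gas phase comes to 19.6 kcal/mol at B3LYP-D3(BJ)/def2-SVP, 18.7 kcal/mol at B3LYP-D3(BJ)/6-31G(d), 18.4 kcal/mol at PBE0-D3(BJ)/def2-SVP, 19.7 kcal/mol at ωB97X-D/def2-TZVP and 18.1 kcal/mol at ωB97M-V/def2-TZVP. The blind forecast of 28.0 kcal/mol for the barrier in electronic energy above the reactant at its lowest located minimum at ωB97M-V/def2-TZVP//B3LYP-D3(BJ)/def2-SVP in the gas phase lies 9.9 kcal/mol over the calculated value.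

That leaves your second question, the look of the transition state. For the electronic picture, bond orders are Wiberg bond orders in the IAO basis and charges are IAO charges, at B3LYP-D3(BJ)/def2-SVP. Silicon goes from 1.19 e on Si4 at the reactant end of the path to 1.20 e on Si4 at the transition state. Nitrogen goes from -0.42 e on N6 at the reactant end of the path to -0.35 e on N6 at the transition state. Oxygen goes from -0.46 e on O8 at the reactant end of the path to -0.49 e on O8 at the transition state.

Now the bonds themselves. Around silicon, the saddle point has an Si4-O8 bond order of 0.36 and an Si4-N6 bond order of 0.43. Around C9, the same structure has an N6-C9 bond order of 1.47 and a C9-O8 bond order of 1.42. How far along the path do the two bonds at silicon stand? Si4-O8 stands at 52% of its change in bond order, and Si4-N6 stands at 42% of its change in bond order. The two forming and breaking bonds have made 47% of their change in bond order on average. The blind forecast that the transition state would be central holds: the transition state is central.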